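`Cl[C:5]#[N+:4][O-:2].C[Si](C)(C)/[CH:3]=[CH:1]\C>>C[Si](C)(C)[C@@H:3]1[C:5](Cl)=[N:4][O:2][C@@H:1]1C`

`Cl[C:5]#[N+:4][O-:2].CC/[CH:3]=[CH:1]\C>>CC[C@@H:3]1[C:5](Cl)=[N:4][O:2][C@@H:1]1C`

The pair shown is made of two reactions of a single class: from left to right as drawn, a 1,3-dipolar cycloaddition of a nitrile oxide to an alkene each time.

The single change between the two structures is one group: a trimethylsilyl group in the trimethylsilyl member, an ethyl group in the ethyl member. On the left-hand side of each reaction stand two separate molecules. One is shared by both members: a nitrile oxide, a chain of C5, N4 and O2, with chlorine on C5, a triple bond C5-N4, a positive charge on N4 and a negative charge on O2. The other is an alkene with its double bond between C3 and C1 and a methyl group on C1. On the right-hand side stands one molecule, a five-membered ring of C3, C5, N4, O2 and C1, with no formal charges. The right-hand side has two bonds that the left-hand side has not, C5-C3 and O2-C1. C3-C1 drops to a single bond, C5-N4 is a double bond in the ring, and no atom leaves. The changed group stands directly on C3, an atom whose bonds change: on the left at one end of the alkene double bond, on the right on the ring carbon that carries the new bond C5-C3.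

At neither level is a structure relaxed again: reactants and products stand as optimised at B3LYP-D3(BJ)/def2-SVP; one definition serves both members: right-hand side less left-hand side, taken between the separate, relaxed molecules of the two sides; a difference of 1.0 kcal/mol or less is too close to call; above that, the lower reaction energy is the more negative or less positive one; the four reaction energies are electronic energies, computed for the gas phase.

The reaction energies at B3LYP-D3(BJ)/def2-SVP are -56.9 kcal/mol (the trimethylsilyl member) and -55.6 kcal/mol (the ethyl member), so that the trimethylsilyl member lies 1.3 kcal/mol lower.

At B3LYP-D3(BJ)/def2-TZVP, -52.3 kcal/mol is computed as the reaction energy of the trimethylsilyl member, -51.4 kcal/mol as that of the ethyl member; neither is named as the lower, since 0.9 kcal/mol is too close to call.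

The difference, the ethyl member's reaction energy less the trimethylsilyl member's, is itself a reaction energy: that of a formal exchange, the ethyl member's reaction run forwards and the trimethylsilyl member's run backwards.

The trimethylsilyl member's reaction energy shifts by +4.6 kcal/mol between B3LYP-D3(BJ)/def2-SVP and B3LYP-D3(BJ)/def2-TZVP; the ethyl member's shifts by +4.2 kcal/mol; with its sign, the difference is +1.3 kcal/mol before and +0.9 kcal/mol after the change, 0.4 kcal/mol apart.

For this class the count runs over 865 pairs, which draw on 961 reactions: a pair's difference changes by a median of 0.5 kcal/mol, against 4.4 kcal/mol for a reaction energy alone, both as sizes; in eight pairs out of ten the change is 0.9 kcal/mol or less; a lower member can be named at B3LYP-D3(BJ)/def2-SVP in 624 pairs: at B3LYP-D3(BJ)/def2-TZVP the same member is lower in 541, the other in none, and the call is too close in 83; that count includes this pair.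

If the pair is a new one of this class, take the difference at B3LYP-D3(BJ)/def2-TZVP to be its value at B3LYP-D3(BJ)/def2-SVP: within 0.9 kcal/mol of that value eight times out of ten; of the 624 ranked pairs the ranking survives in 541; single reaction energies are shifted at least twice as much, 4.4 kcal/mol against 0.5 kcal/mol in the median; the counts compare one setting with the other and give no verdict on either level.

The rule, applied to this pair, misses by 0.4 kcal/mol, within the 0.9 kcal/mol allowed; at B3LYP-D3(BJ)/def2-SVP the lower reaction energy belongs to the trimethylsilyl member; at B3LYP-D3(BJ)/def2-TZVP the call is too close.

How often such an estimate holds was counted on some computed cases of the class; for further cases it may hold less often.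

The reaction energies are better taken from ωB97M-V/def2-TZVP, which on the same geometries gives -63.3 kcal/mol for the trimethylsilyl member and -63.0 kcal/mol for the ethyl member.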